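What has to happen to the bonds in `C[C:1](C)=[CH:6]N.C[CH2:7][CH:2]=O>>C[C:1](C)([C@H:6](N)[CH:2]=O)[CH2:7]C`, and what barrier does the calculation put on that step?

Two bonds have to be made, C7-C1 and C2-C6, and one has to be broken, C7-C2, while C1-C6 drops to a single bond. By its class are meant the steps of two public data sets, computed anew, that share its pattern of bonds formed, broken and changed in order between the same elements.

Take the two molecules in turn, and keep the labels in view. One molecule, `C[C:1](C)=[CH:6]N`, is an enamine, with a carbon-carbon double bond between C1 and C6. C1 carries two methyl groups and has no hydrogen on it. C6 carries one hydrogen and an amino group. The other molecule, `C[CH2:7][CH:2]=O`, is propanal. Its aldehyde carbon is C2, which holds the oxygen by a double bond and carries one hydrogen. C7 is the methylene carbon attached to C2, and C7 also carries a methyl group, so C7-C2 is the single bond that links an ethyl group to a formyl group.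

Now read the change from those two descriptions. The ethyl group leaves C2 and ends on C1, and the formyl group ends on C6. Every atom of the two reactants appears in the one product, and no hydrogen changes place. At the saddle point the reacting atoms C7, C1, C6 and C2 form a ring of four atoms, with C7 joined to C1, C1 to C6, C6 to C2, and C2 to C7.

In the product, `C[CH2:7][C:1](C)(C)[C@H:6](N)[CH:2]=O`, C1 has four carbon neighbours: two methyl carbons, C7 and C6. C6 bears the amino group, one hydrogen, C1 and C2, and it is drawn as a stereocentre with a defined configuration.

Geometries from B3LYP-D3(BJ)/def2-SVP; on them electronic energies in the gas phase, barriers from the separated molecules. At B3LYP/def2-SVP this step's barrier is 68.2 kcal/mol, at B3LYP-D3(BJ)/def2-SVP 59.9 kcal/mol: a move by -8.3 kcal/mol. Over 189 steps of the class, computed alike, that change has a median of -7.1 kcal/mol; its middle eight tenths run from -8.6 kcal/mol to -5.6 kcal/mol: this step lies inside that span. Add the class's median to a barrier at B3LYP/def2-SVP: in eight of ten or more of these steps the sum lay within 1.5 kcal/mol of the barrier at B3LYP-D3(BJ)/def2-SVP; on a next step of the class allow for as much. For this step too the sum came within the allowance: 61.1 kcal/mol, 1.2 kcal/mol from its barrier at B3LYP-D3(BJ)/def2-SVP; without the median added the miss is 8.3 kcal/mol; this step is one of the 189 steps counted.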